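Exam question: for the step `COC(=O)[C:3](S(C)(=O)=O)=[N+:7]=[N-:5].FC[C:2]#[CH:9]>>COC(=O)[C@@:3]1(S(C)(=O)=O)[N:7]=[N:5][C:2](CF)=[CH:9]1`, how high is the barrier, where on the path does the transition state lie, and how far have the forming bonds changed there?

C3-C9 and N5-C2 are the two bonds that have to be made, and none has to be broken. C3-N7 drops to a single bond, and C9-C2 goes from the triple bond of the alkyne to the double bond of the ring.

The step drawn here, read from left to right, is a 1,3-dipolar cycloaddition of a diazo compound to an alkyne.

The diazo compound `COC(=O)[C:3](S(C)(=O)=O)=[N+:7]=[N-:5]` bears on C3 the ester group, the methylsulfonyl group and the chain of N7 and N5, with the formal positive charge on N7 and the formal negative charge on N5. The alkyne `FC[C:2]#[CH:9]` bears the fluoromethyl group on C2, and C9 is its terminal carbon with one hydrogen. C3 joins C9 and N5 joins C2, so the fluoromethyl group comes to stand on the ring carbon bonded to N5, and the hydrogen on the ring carbon bonded to C3. The product is `COC(=O)[C@:3]1(S(C)(=O)=O)[CH:9]=[C:2](CF)[N:5]=[N:7]1`, and it holds a five-membered ring, which runs through C3, N7, N5, C2 and C9. In that ring N7 and N5 are joined by a double bond as drawn. The ester and methylsulfonyl groups lie outside the ring, and both stay on C3, which ends with four different neighbours: the ester carbon, the sulfur, N7 and C9.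

The drawn structures leave the energy profile open, and the calculation supplies it. The level is B3LYP-D3(BJ)/def2-SVP in the gas phase, the energies are given in electronic energy and a barrier is counted from the complex of the two partners, unless something else is named. In addition, by bond order is meant the Wiberg bond order in the IAO basis.

On the climb, C3-C9 and N5-C2 are the distances to watch: once 25% of the stretch of the path in which the bonds change lies behind, the electronic energy at B3LYP-D3(BJ)/def2-SVP in the gas phase has come to 21.2 kcal/mol above the complex of the two partners; C3-C9 measures 2.27 Å (bond order 0.23), N5-C2 measures 2.37 Å (0.18).

Where does the transition state lie? The transition state comes at 33% of the stretch of the path in which the bonds change.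

How high is the barrier? The calculation has a 22.0 kcal/mol barrier above the complex of the two partners, in electronic energy at B3LYP-D3(BJ)/def2-SVP in the gas phase, and beside it stands a 24.7 kcal/mol barrier above the complex of the two partners, in electronic energy at ωB97M-V/def2-TZVP//B3LYP-D3(BJ)/def2-SVP in the gas phase.

How far have the two forming bonds changed at the transition state? The two forming bonds have made 28% of their change in bond order at the transition state, on average: by that measure (under 40% early, over 60% late) it is early; where it lies on the way, in per cent of the stretch, is another measure.

Along the path the bonds change in one stage.

Return to C3-C9 and N5-C2: once 97% of the stretch of the path in which the bonds change lies behind, the electronic energy at B3LYP-D3(BJ)/def2-SVP in the gas phase has come to 25.9 kcal/mol below the complex of the two partners; C3-C9 measures 1.53 Å (bond order 1.01), N5-C2 measures 1.54 Å (0.99).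

At 97% of that stretch the path is not yet at its end: the energy there lies 14.5 kcal/mol above the minimum at the product end of the path.

The step has a reaction energy that comes to -40.4 kcal/mol between the minima at the two ends of the path, in electronic energy at B3LYP-D3(BJ)/def2-SVP in the gas phase.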